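Left side first. The nitrone `C1CC1[N+:2](=[CH2:5])[O-:1]` has a bare methylene end at C5, a cyclopropyl group on N2, and O1 on that same nitrogen with the negative charge. The alkyne `c1ccc(C[C:4]#[CH:3])nc1` ends in C3, which carries only its hydrogen; C4 carries a methylene group that leads on to a pyridine ring, joined at the carbon next to the ring nitrogen. So the triple bond carries one hydrogen and one methylene group.

Written out, the step is `C1CC1[N+:2](=[CH2:5])[O-:1].c1ccc(C[C:4]#[CH:3])nc1>>c1ccc(C[C:4]2=[CH:3][O:1][N:2](C3CC3)[CH2:5]2)nc1`.

As drawn, from left to right, this step is a 1,3-dipolar cycloaddition of a nitrone to an alkyne.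

Two bonds form, C5-C4 and O1-C3, and C5-N2 drops to a single bond. The product ring has five atoms, C3, C4, C5, N2 and O1, with C4-C3 as its double bond. The pyridine side chain stays on C4 and the cyclopropyl group stays on N2.

Before any numbers, what should this cost? The forecaster reasoned that this alkyne would be a poorer partner than a comparable alkene. It reasoned that the pi system would be tighter and that the transition state would have to bend the linear alkyne. The forecaster thought the plain nitrone would have its frontier orbitals reasonably available. It mistakenly judged the pyridylmethyl group to be remote from the forming bonds, though that group sits directly on the reacting carbon C4. The forecaster reasoned that trading a triple bond for a ring double bond and two new sigma bonds would pay strongly. The weak nitrogen-oxygen bond of the product should temper that, but the step should stay well downhill.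

The setting, unless another is named: electronic energy, ωB97M-V/def2-TZVP//B3LYP-D3(BJ)/def2-SVP, the gas phase, with a barrier measured from the separated molecules.

The calculation gives a barrier of 14.0 kcal/mol in electronic energy above the separated molecules at ωB97M-V/def2-TZVP//B3LYP-D3(BJ)/def2-SVP in the gas phase. On the climb itself, the blind forecast of 18.0 kcal/mol for the barrier in electronic energy above the separated molecules at ωB97M-V/def2-TZVP//B3LYP-D3(BJ)/def2-SVP in the gas phase turned out 4.0 kcal/mol too high.

Now up the ladder of energies for the same saddle point. Zero-point energy brings a barrier of 15.5 kcal/mol in electronic energy with zero-point energy above the separated molecules at ωB97M-V/def2-TZVP//B3LYP-D3(BJ)/def2-SVP in the gas phase. The enthalpy rung stands at a barrier of 15.0 kcal/mol in enthalpy above the separated molecules at ωB97M-V/def2-TZVP//B3LYP-D3(BJ)/def2-SVP in the gas phase. Free energy is the next rung, with a barrier of 28.3 kcal/mol in free energy (harmonic, 1 atm) above the separated molecules at ωB97M-V/def2-TZVP//B3LYP-D3(BJ)/def2-SVP in the gas phase. On the geometry's own level, going from electronic energy to free energy (harmonic, 1 atm) at B3LYP-D3(BJ)/def2-SVP in the gas phase raises the barrier, counted from the separated molecules, by 14.3 kcal/mol.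

The treatment of low modes after Grimme gives each vibration an entropy between that of a harmonic oscillator and that of a free rotor, closer to the rotor the softer the vibration, while zero-point energy and enthalpy stay harmonic. That route has a barrier of 29.4 kcal/mol in free energy (low modes after Grimme, 1 atm) above the separated molecules at ωB97M-V/def2-TZVP//B3LYP-D3(BJ)/def2-SVP in the gas phase. At the other standard state, the harmonic route has a barrier of 26.4 kcal/mol in free energy (harmonic, 1 M) above the separated molecules at ωB97M-V/def2-TZVP//B3LYP-D3(BJ)/def2-SVP in the gas phase and the Grimme route has a barrier of 27.5 kcal/mol in free energy (low modes after Grimme, 1 M) above the separated molecules at ωB97M-V/def2-TZVP//B3LYP-D3(BJ)/def2-SVP in the gas phase.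

Next, the same geometries under other levels: with the saddle point and the minima on both sides kept as optimised at B3LYP-D3(BJ)/def2-SVP, the barrier in electronic energy above the separated molecules in the gas phase comes to 8.4 kcal/mol at B3LYP-D3(BJ)/def2-SVP, 17.6 kcal/mol at B3LYP/6-31G(d), 13.5 kcal/mol at B3LYP-D3(BJ)/def2-TZVP, 11.1 kcal/mol at M06-2X/6-31G(d) and 14.0 kcal/mol at ωB97M-V/def2-TZVP. Set against the geometry's own level, in electronic energy in the gas phase, the change from B3LYP-D3(BJ)/def2-SVP to B3LYP/6-31G(d)//B3LYP-D3(BJ)/def2-SVP raises the barrier, counted from the separated molecules, by 9.2 kcal/mol. Likewise, in electronic energy in the gas phase, the change from B3LYP-D3(BJ)/def2-SVP to B3LYP-D3(BJ)/def2-TZVP//B3LYP-D3(BJ)/def2-SVP raises the barrier, counted from the separated molecules, by 5.1 kcal/mol. Also, in electronic energy in the gas phase, the change from B3LYP-D3(BJ)/def2-SVP to M06-2X/6-31G(d)//B3LYP-D3(BJ)/def2-SVP raises the barrier, counted from the separated molecules, by 2.7 kcal/mol.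

Last, where the step leads. The path ends with a -40.6 kcal/mol reaction energy in electronic energy between the minima at the two ends of the path at ωB97M-V/def2-TZVP//B3LYP-D3(BJ)/def2-SVP in the gas phase. The same path also shows a -38.8 kcal/mol reaction energy in electronic energy between the minima at the two ends of the path at B3LYP-D3(BJ)/def2-SVP in the gas phase. The two sides have a -49.8 kcal/mol reaction energy in electronic energy between the separate, relaxed molecules of the two sides at ωB97M-V/def2-TZVP//B3LYP-D3(BJ)/def2-SVP in the gas phase. The blind forecast of -40.0 kcal/mol for the reaction energy in electronic energy between the separate, relaxed molecules of the two sides at ωB97M-V/def2-TZVP//B3LYP-D3(BJ)/def2-SVP in the gas phase turned out 9.8 kcal/mol too high.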